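`C/[N:1]=[N+:9](\C)[N-:7]C(=O)C(F)F.C[C:3]#[CH:5]>>C[N:1]1[N:9](C)[N:7](C(=O)C(F)F)[C:3](C)=[CH:5]1` and `C/[N:1]=[N+:9](\C)[N-:7]C(=O)C(F)F.Br[C:3]#[CH:5]>>C[N:1]1[N:9](C)[N:7](C(=O)C(F)F)[C:3](Br)=[CH:5]1`

The pair shown is made of two reactions of a single class: from left to right as drawn, a 1,3-dipolar cycloaddition of an azimine to an alkyne each time.

The single change: C3 carries a methyl group in the methyl member and a bromine atom in the bromo member. The left-hand side of each member holds two separate molecules. One is the azimine, a chain of three nitrogens: N1 is double-bonded to N9, N9 has the formal positive charge, and N7 has the formal negative charge and the difluoroacetyl group. The other is the alkyne, with C3 triple-bonded to C5, and C5 is the end that bears hydrogen. The right-hand side of each member is one molecule with a five-membered ring of N1, N9, N7, C3 and C5, and the formal charges are gone. For both members, the new bonds are N1-C5 and N7-C3. No bond is lost outright: N1-N9 drops to a single bond, and C5-C3 goes from triple to double. The changed group sits directly on an atom whose bonds change, on both sides. On the left-hand side, C3 is an alkyne carbon. On the right-hand side, C3 is a ring carbon, bonded to N7 and double-bonded to C5.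

Lower means more negative or less positive, and a lower member is named only where the two differ by more than 1.0 kcal/mol; the four reaction energies are electronic energies, computed for the gas phase; at neither level is a structure relaxed again: reactants and products stand as optimised at B3LYP-D3(BJ)/def2-SVP; one definition serves both members: right-hand side less left-hand side, taken between the separate, relaxed molecules of the two sides.

For the reaction energy at B3LYP-D3(BJ)/def2-SVP the calculation returns -65.4 kcal/mol for the methyl member and -66.6 kcal/mol for the bromo member, so that the bromo member lies 1.2 kcal/mol lower.

At B3LYP-D3(BJ)/def2-TZVP, -53.9 kcal/mol is computed as the reaction energy of the methyl member, -55.8 kcal/mol as that of the bromo member; the bromo member's reaction energy is the lower of the two, by 1.9 kcal/mol.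

On paper, the bromo member's reaction forwards and the methyl member's backwards add up to an exchange, whose energy is the bromo member's reaction energy less the methyl member's.

From B3LYP-D3(BJ)/def2-SVP to B3LYP-D3(BJ)/def2-TZVP, +11.5 kcal/mol is the shift of the methyl member's reaction energy and +10.8 kcal/mol that of the bromo member's; with its sign, the difference is -1.2 kcal/mol before and -1.9 kcal/mol after the change, 0.7 kcal/mol apart.

The count for this class covers 570 pairs built from 377 reactions: the median sizes are 9.5 kcal/mol for the shift of a reaction energy and 1.1 kcal/mol for the change of a difference; in eight pairs out of ten the change stays at 1.8 kcal/mol or less; a lower member is named at B3LYP-D3(BJ)/def2-SVP in 447 pairs; at B3LYP-D3(BJ)/def2-TZVP that member stays lower in 411, gives way in none, and the call is too close in 36; this pair was itself counted.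

In the case of one more pair from this class, carry the difference at B3LYP-D3(BJ)/def2-SVP over unchanged; eight times out of ten the difference at B3LYP-D3(BJ)/def2-TZVP lies within 1.8 kcal/mol of that; the ranking is kept in 411 of 447 ranked pairs; the 1.1 kcal/mol of a difference compares with 9.5 kcal/mol for a reaction energy on its own: at least double; the counts compare one setting with the other and give no verdict on either level.

Held against that rule, this pair's difference changes by 0.7 kcal/mol, within the rule's 1.8 kcal/mol; and the bromo member keeps the lower reaction energy from B3LYP-D3(BJ)/def2-SVP to B3LYP-D3(BJ)/def2-TZVP.

How often such an estimate holds was counted on some computed cases of the class; for further cases it may hold less often.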